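Working from `Fc1c(F)c(F)c(-c2cn[c:7]([N:9]=[N+:1]=[N-:3])[n:4]c2)c(F)c1F>>Fc1c(F)c(F)c(-c2cn[c:7]3[n:9][n:1][n:3][n:4]3c2)c(F)c1F`: one bond has to be made, N4-N3, and none has to be broken outright.

As drawn, from left to right, this step is an azide-tetrazole ring closure.

The reactant is a pyrimidine ring with two substituents. C7 lies between two ring nitrogens, N4 and an unlabelled one, and carries the azide group through N9. The azide chain runs N9, N1, N3, with double bonds drawn between N9 and N1 and between N1 and N3; N1 has the formal positive charge and N3 the formal negative charge. The ring carbon opposite C7 carries a pentafluorophenyl group, whose five free ring positions all bear fluorine. In the reactant N4 has two neighbours, C7 and a ring carbon bearing hydrogen, and N3, the end of the azide chain, has one neighbour, N1.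

N3 and N4 are linked through N1, N9 and C7, so joining them closes a five-membered ring of C7, N9, N1, N3 and N4. C7-N9 gains double-bond character. N1-N3 loses double-bond character, and so, as drawn, does N9-N1. The new ring shares C7 and N4 with the six-membered ring. N4 now bears three ring bonds, to C7, N3 and the ring carbon, N3 has two neighbours, N1 and N4, and the formal charges are gone.

Gas phase, electronic energies, barriers from the reactant at its lowest located minimum; the geometries come from B3LYP-D3(BJ)/def2-SVP. -3.6 kcal/mol: by so much this step's barrier moves from M06-2X/def2-TZVP, 28.0 kcal/mol, to ωB97M-V/def2-TZVP, 24.4 kcal/mol. Among the 430 steps of its class computed alike the median move is -3.4 kcal/mol; between -3.6 kcal/mol and -2.9 kcal/mol lie eight of ten: this step lies at the lower edge of that span. On a next step computed alike the M06-2X/def2-TZVP barrier and the class's median together estimate the barrier that ωB97M-V/def2-TZVP would give, allowance 0.5 kcal/mol: among the steps counted the allowance covered eight of ten or more. With nothing added this step's barriers at M06-2X/def2-TZVP and at ωB97M-V/def2-TZVP lie 3.6 kcal/mol apart; the sum with the median, 24.6 kcal/mol, is 0.2 kcal/mol off, within the allowance. This step is itself among the 430 steps counted.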